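Bonds to make in `COC(=O)C[N+:5](=[CH2:9])[O-:1].CO[C:7](C)=[CH2:6]>>COC(=O)C[N:5]1[CH2:9][CH2:6][C@:7](C)(OC)[O:1]1`: C9-C6 and O1-C7. Those two form, and neither molecule loses an atom. C9-N5 drops to a single bond and C6-C7 drops to a single bond. Reading the left side: N5 holds the formal positive charge and carries C9 as a methylene end, O1 with its formal negative charge, and a short arm that ends in the ester group. In the other molecule, C7 bears a methyl and a methoxy group, and C6 is the methylene end. On the right, C9 is bonded to C6 and O1 to C7, while N5 and O1 stay joined, which closes a five-membered ring of N5, C9, C6, C7 and O1. The step drawn here, read from left to right, is a 1,3-dipolar cycloaddition of a nitrone to an alkene.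

At the saddle point the reacting atoms form a ring of five atoms, and with the methyl group as reference this saddle point is the exo one. The saddle point and the minima on both sides were optimised at B3LYP-D3(BJ)/def2-SVP in gas phase, and every other level in these notes is a single point on those geometries. How high is the barrier at the geometry's own level? What does a swap of basis set do to that number, and what does a swap of method as well? How far apart do the reaction energies lie? Here the level is B3LYP-D3(BJ)/def2-SVP in the gas phase, energies are told in electronic energy and a barrier is measured from the separated molecules, save where something else is named.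

I take the shifts ahead of the barriers, basis sets in turn and then the other method. The second basis set comes up straight away: set against B3LYP-D3(BJ)/def2-SVP, B3LYP-D3(BJ)/6-31G(d)//B3LYP-D3(BJ)/def2-SVP moves the barrier, counted from the separated molecules, by 0.4 kcal/mol: the two values count as about the same; both barriers are in electronic energy in the gas phase. The third basis set comes next: set against B3LYP-D3(BJ)/def2-SVP, B3LYP-D3(BJ)/def2-TZVP//B3LYP-D3(BJ)/def2-SVP raises the barrier, counted from the separated molecules, by 7.0 kcal/mol; both barriers are in electronic energy in the gas phase. The remaining level swaps the method as well as the basis set: set against B3LYP-D3(BJ)/def2-SVP, ωB97X-D/def2-TZVP//B3LYP-D3(BJ)/def2-SVP raises the barrier, counted from the separated molecules, by 9.7 kcal/mol; both barriers are in electronic energy in the gas phase.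

Now the barriers themselves, in that same order, opening with the geometry's own level. The calculation gives a 2.8 kcal/mol barrier above the separated molecules, in electronic energy at B3LYP-D3(BJ)/def2-SVP in the gas phase. Next in the order comes a 2.4 kcal/mol barrier above the separated molecules, in electronic energy at B3LYP-D3(BJ)/6-31G(d)//B3LYP-D3(BJ)/def2-SVP in the gas phase. Then comes a 9.8 kcal/mol barrier above the separated molecules, in electronic energy at B3LYP-D3(BJ)/def2-TZVP//B3LYP-D3(BJ)/def2-SVP in the gas phase. The last of the four levels yields a 12.5 kcal/mol barrier above the separated molecules, in electronic energy at ωB97X-D/def2-TZVP//B3LYP-D3(BJ)/def2-SVP in the gas phase.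

On to the product side, with the five-membered ring closed, in the same order of levels. The step starts this list with a reaction energy that comes to -38.9 kcal/mol between the separate, relaxed molecules of the two sides, in electronic energy at B3LYP-D3(BJ)/def2-SVP in the gas phase. Second on the list stands a reaction energy that comes to -40.6 kcal/mol between the separate, relaxed molecules of the two sides, in electronic energy at B3LYP-D3(BJ)/6-31G(d)//B3LYP-D3(BJ)/def2-SVP in the gas phase. Third stands a reaction energy that comes to -28.9 kcal/mol between the separate, relaxed molecules of the two sides, in electronic energy at B3LYP-D3(BJ)/def2-TZVP//B3LYP-D3(BJ)/def2-SVP in the gas phase. The list closes with a reaction energy that comes to -36.3 kcal/mol between the separate, relaxed molecules of the two sides, in electronic energy at ωB97X-D/def2-TZVP//B3LYP-D3(BJ)/def2-SVP in the gas phase.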